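`C[C@@:5]1(C2CC2)[CH:1]=[CH:3][CH2:2][S:9]1(=O)=O`

The question is what exchanging an isobutyl group for a cyclopropyl group on C5 does to the loss of sulfur dioxide from a five-membered sulfone ring.

Both reactants are drawn with the same ring, the cyclopropyl member as `C[C@@:5]1(C2CC2)[CH:1]=[CH:3][CH2:2][S:9]1(=O)=O` and the isobutyl member as `CC(C)C[C@@:5]1(C)[CH:1]=[CH:3][CH2:2][S:9]1(=O)=O`. The ring holds C5, C1, C3, C2 and S9, and S9 carries two oxygens. C5 carries a methyl group and the varied group, while C2 carries only hydrogens. The labelled step for the cyclopropyl member is `C[C@@:5]1(C2CC2)[CH:1]=[CH:3][CH2:2][S:9]1(=O)=O>>C/[C:5](C1CC1)=[CH:1]\[CH:3]=[CH2:2].O=[S:9]=O`. C5-S9 and C2-S9 break and sulfur dioxide leaves. C5-C1 and C3-C2 rise to double bonds, and C1-C3 drops to a single bond. The carbon chain that remains is a diene. The varied group stands directly on C5, an atom that loses a bond.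

From these structures the forecaster reasoned that C5 would move from tetrahedral toward planar on the way to the transition state. It reasoned that the bent bonds of a cyclopropyl ring would donate into the developing p-type orbital on C5. The forecaster thought an isobutyl group would offer a weaker, ordinary donation from its methylene. The forecaster expected the reactant energies to be similar in both members, with the transition state deciding the order. It expected the cyclopropyl member to have the lower barrier, and it expected a clear gap between the two.

What follows is electronic energy at ωB97M-V/def2-TZVP on geometries from B3LYP-D3(BJ)/def2-SVP in the gas phase wherever nothing else is named, with each barrier counted from the reactant at its lowest located minimum. On the direction of the effect, the blind forecast that the cyclopropyl member would have the lower barrier holds: the barrier in electronic energy above the reactant at its lowest located minimum at ωB97M-V/def2-TZVP//B3LYP-D3(BJ)/def2-SVP in the gas phase for the isobutyl member, 36.0 kcal/mol, is higher than that for the cyclopropyl member, 34.4 kcal/mol. The blind forecast of 1.5 kcal/mol for the gap by which the cyclopropyl member would lie below the other, both barriers taken in electronic energy above the reactant at its lowest located minimum at ωB97M-V/def2-TZVP//B3LYP-D3(BJ)/def2-SVP in the gas phase, came out 0.1 kcal/mol too small, which counts as a hit. From one member to the other, the barrier in electronic energy above the reactant at its lowest located minimum at ωB97M-V/def2-TZVP//B3LYP-D3(BJ)/def2-SVP in the gas phase of the cyclopropyl member lies 1.6 kcal/mol below that of the isobutyl member. Read at the level of the geometries, the barrier in electronic energy above the reactant at its lowest located minimum at B3LYP-D3(BJ)/def2-SVP in the gas phase for the isobutyl member, 22.5 kcal/mol, is higher than that for the cyclopropyl member, 19.6 kcal/mol.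

With the barriers in hand, the transition states come next. By bond order is meant the Wiberg bond order in the IAO basis, by charge the IAO charge, at B3LYP-D3(BJ)/def2-SVP. The varied group stands on C5. The next bond to ask about is C5-S9. C5-S9 at the transition state of the cyclopropyl member, 2.45 Å, is shorter than that bond at the transition state of the isobutyl member, 2.53 Å. Then comes the bond at the methylene end of the ring: C2-S9 at the transition state of the cyclopropyl member, 2.27 Å, is longer than that bond at the transition state of the isobutyl member, 2.18 Å. Taking the two bonds of each member in turn, C2-S9 at the transition state of the cyclopropyl member, 2.27 Å, is shorter than C5-S9, 2.45 Å. C2-S9 at the transition state of the isobutyl member, 2.18 Å, is shorter than C5-S9, 2.53 Å, and at the transition state of the isobutyl member, C2-S9 is less advanced than C5-S9. The transition state is central in both members. For the charges on the atoms that lose bonds, the two members are about the same in the charge on C5, the charge on C2 and the charge on S9, all at the transition state. Where the step ends, the reaction energy in electronic energy between the separate, relaxed molecules of the two sides at ωB97M-V/def2-TZVP//B3LYP-D3(BJ)/def2-SVP in the gas phase for the isobutyl member, 15.9 kcal/mol, and that for the cyclopropyl member, 16.2 kcal/mol, are about the same.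

Does the C5-S9 distance at the transition state go along with the barrier here?

In this pair the lower barrier in electronic energy above the reactant at its lowest located minimum at ωB97M-V/def2-TZVP//B3LYP-D3(BJ)/def2-SVP in the gas phase goes with the shorter C5-S9 distance at the transition state.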